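Start with the drawing, since a bench chemist would: `[BH3-:6][NH3+:2].Clc1ccccc1[C:1](C1CC1)=[O:8]>>[BH2:6][NH2:2].Clc1ccccc1[C@@H:1](C1CC1)[OH:8]`. The ketone carbon C1 carries a cyclopropyl group and a 2-chlorophenyl group, with the chlorine on the ring carbon next to the one bonded to C1. The partner `[BH3-:6][NH3+:2]` offers one hydrogen on boron, H6, and one on nitrogen, H2. As drawn, H2-O8 and H6-C1 form, H2-N2 and B6-H6 break, and C1-O8 drops to a single bond. The second ketone, `[O:8]=[C:1](C1CC1)C1OCCO1`, keeps the cyclopropyl group and puts a 1,3-dioxolan-2-yl group on C1. Its ring has five atoms, and the ring carbon between the two oxygens is bonded directly to C1. The one change therefore sits on an atom that takes up a new bond.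

The forecaster reasoned that the two ring oxygens would pull electron density away from C1 and make the carbonyl more electrophilic. It thought that the 1,3-dioxolan-2-yl group would have no conjugation to lose. It reasoned that the 2-chlorophenyl group would give up its conjugation with the carbonyl at the transition state. The forecaster judged that the twist caused by the chlorine would offset this penalty only slightly. The forecaster expected the 1,3-dioxolan-2-yl member to have the lower barrier and guessed a size for the gap.

Barriers are counted from the separated molecules; unless something else is named they are given in electronic energy, in the gas phase, at ωB97M-V/def2-TZVP//B3LYP-D3(BJ)/def2-SVP. The blind forecast that the 1,3-dioxolan-2-yl member would have the lower barrier holds: the barrier in electronic energy above the separated molecules at ωB97M-V/def2-TZVP//B3LYP-D3(BJ)/def2-SVP in the gas phase for the 2-chlorophenyl member, 6.5 kcal/mol, is higher than that for the 1,3-dioxolan-2-yl member, 3.2 kcal/mol. On the size of the gap, the blind forecast of 2.5 kcal/mol for the gap by which the 1,3-dioxolan-2-yl member would lie below the other, both barriers taken in electronic energy above the separated molecules at ωB97M-V/def2-TZVP//B3LYP-D3(BJ)/def2-SVP in the gas phase, came out 0.8 kcal/mol too small, which counts as a hit. Between the two members, the barrier in electronic energy above the separated molecules at ωB97M-V/def2-TZVP//B3LYP-D3(BJ)/def2-SVP in the gas phase of the 2-chlorophenyl member lies 3.3 kcal/mol above that of the 1,3-dioxolan-2-yl member.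

Now each transition state, one bond at a time. Bond orders are Wiberg bond orders in the IAO basis, at B3LYP-D3(BJ)/def2-SVP. The group that varies stands on C1, the atom that receives H6, and the bonds at that hydrogen are the ones to ask about next. At the transition state of the 1,3-dioxolan-2-yl member, B6-H6 and H6-C1 are about equally far along. The 2-chlorophenyl member gives this reading: B6-H6 and H6-C1 are about equally far along at the transition state of the 2-chlorophenyl member.

The other hydrogen, H2, travels from N2 to O8. For the bond it makes at oxygen, the share of its change in bond order that H2-O8 has made at the transition state of the 1,3-dioxolan-2-yl member, 35%, is larger than that at the transition state of the 2-chlorophenyl member, 28%. For the bond it leaves at nitrogen, the share of its change in bond order that H2-N2 has made at the transition state of the 1,3-dioxolan-2-yl member, 35%, is larger than that at the transition state of the 2-chlorophenyl member, 28%. Within the 1,3-dioxolan-2-yl member, at the transition state of the 1,3-dioxolan-2-yl member, H2-O8 and H2-N2 are about equally far along. The 2-chlorophenyl member reads the same way for this pair: H2-O8 and H2-N2 are about equally far along at the transition state of the 2-chlorophenyl member. Setting the two hydrogens of that member side by side, B6-H6 is further along than H2-O8 at the transition state of the 2-chlorophenyl member, and at the transition state of the 2-chlorophenyl member, B6-H6 is further along than H2-N2.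

Across the whole set of bonds, the two members are about the same in the mean share of their change in bond order that the four forming and breaking bonds have made, the share of its change in bond order that H6-C1 has made, the share of its change in bond order that B6-H6 has made and the synchronicity, all at the transition state.

For the end of the step, the reaction energy in electronic energy between the separate, relaxed molecules of the two sides at ωB97M-V/def2-TZVP//B3LYP-D3(BJ)/def2-SVP in the gas phase for the 2-chlorophenyl member, -19.4 kcal/mol, is higher than that for the 1,3-dioxolan-2-yl member, -22.8 kcal/mol.

A second pair of barriers closes the account: the barrier in electronic energy above the separated molecules at B3LYP-D3(BJ)/def2-SVP in the gas phase for the 2-chlorophenyl member, 0.2 kcal/mol, is higher than that for the 1,3-dioxolan-2-yl member, -3.6 kcal/mol.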